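A: Start with the reactant, `N#Cc1ccc(/[CH:9]=[CH:5]/[CH2:1][N:3]=[N+:4]=[N-:7])cc1`. C1 is a methylene carbon that carries the azide group through N3. Next to it stands C5, which is double-bonded to C9. C9 holds one hydrogen and a six-membered benzene ring, and the cyano group sits para on that ring.

B: And the azide chain itself?

A: N3 is bonded to C1, N4 is the central nitrogen with the formal positive charge, and N7 is the terminal nitrogen with the formal negative charge.

B: What stands on the other side of the arrow?

A: The product is `N#Cc1ccc([C@H:9]([CH:5]=[CH2:1])[N:7]=[N+:4]=[N-:3])cc1`. Here C9 carries the ring, one hydrogen and the azide group, now attached through N7. C5 and C1 make up a vinyl group on C9, and N3 is the terminal nitrogen with the formal negative charge. The step drawn here, read from left to right, is a [3,3]-sigmatropic shift of an allylic azide (Winstein rearrangement).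

B: Which bonds have to change, going by the drawing?

A: N7-C9 forms and N3-C1 breaks. C1-C5 rises to a double bond and C5-C9 drops to a single bond. Read along the chain, the atoms run N7, N4, N3, C1, C5, C9.

B: Then let us walk the path. What are the terms?

A: What follows is electronic energy at B3LYP-D3(BJ)/def2-SVP in the gas phase wherever nothing else is named, with each barrier counted from the minimum at the reactant end of the path. The bond orders are of Wiberg's kind, in the IAO basis.

B: Where do N3-C1 and N7-C9 stand on the climb?

A: 23% into the stretch of the path in which the bonds change, the electronic energy at B3LYP-D3(BJ)/def2-SVP in the gas phase stands at 19.0 kcal/mol above the minimum at the reactant end of the path; N7-C9 is 2.41 Å long (bond order 0.12), N3-C1 is 1.81 Å long (0.66).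

B: Where does the transition state lie?

A: The transition state lies at 51% of the stretch of the path in which the bonds change.

B: How high is it?

A: The calculation finds a barrier in electronic energy above the minimum at the reactant end of the path at B3LYP-D3(BJ)/def2-SVP in the gas phase that comes to 25.9 kcal/mol. Beside it stands a barrier in electronic energy above the minimum at the reactant end of the path at ωB97M-V/def2-TZVP//B3LYP-D3(BJ)/def2-SVP in the gas phase that comes to 28.4 kcal/mol.

B: How much of the bond change has happened at that point?

A: The two forming and breaking bonds have made 54% of their change in bond order at the transition state, on average: by that measure (under 40% early, over 60% late) it is central; where it lies on the way, in per cent of the stretch, is another measure.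

B: Which of N3-C1 and N7-C9 has come further there?

A: At the transition state, N3-C1 is further along than N7-C9.

B: Do the two bonds change together or one after the other?

A: Along the path N7-C9 lags behind N3-C1, and along the path the bonds change in one stage.

B: At what point is each of them half changed?

A: N3-C1 is half changed at 36% of the stretch of the path in which the bonds change, and N7-C9 is half changed at 62% of that stretch.

B: And N7-C9 and N3-C1 on the other side of the saddle point?

A: 76% into the stretch of the path in which the bonds change, the electronic energy at B3LYP-D3(BJ)/def2-SVP in the gas phase stands at 20.9 kcal/mol above the minimum at the reactant end of the path; N7-C9 is 1.78 Å long (bond order 0.66), N3-C1 is 2.52 Å long (0.10). At 76% of that stretch the path is not yet at its end: the energy there lies 16.6 kcal/mol above the minimum at the product end of the path. The calculation gives a 4.3 kcal/mol reaction energy in electronic energy between the minima at the two ends of the path at B3LYP-D3(BJ)/def2-SVP in the gas phase.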